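Let us look at what surrounds the reacting atoms in `C1CN([C@@H](C(=O)Nc2c(cccc2C)C)C[N:2]2CCCC2)CC1.C=C[CH2:8][Br:6]>>C1C[N+:2]([CH2:8]C=C)(CC1)C[C@H](C(=O)Nc1c(C)cccc1C)N1CCCC1.[Br-:6]`. The substrate carries two saturated five-membered rings, each closed through a nitrogen. N2 belongs to the ring that hangs on the methylene group next to the stereocentre; the other ring's nitrogen sits directly on that stereocentre, which also bears the amide carbonyl. In the allyl bromide, C8 is a methylene carbon with Br6 on one side and the vinyl group on the other. As drawn, the step is an SN2 attack on an alkyl halide by a tertiary amine. In the product N2 bears four carbons and a formal positive charge, and Br6 stands alone as bromide. So N2-C8 forms and C8-Br6 breaks.

How high is the saddle point between these two sides? In which kind of energy do we quote that height, and from which zero do we count it?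

To have one convention on the board, the measure is gas-phase electronic energy, from the separate molecules, except where stated. Behind both energies and geometries stands a neural network potential, OrbMol v2. In the calculation this step has a 15.9 kcal/mol barrier, in electronic energy, above the separated molecules. A single initial conformer stands behind the barrier.

Now we turn from bare electronic energy to free energy. Low modes after Grimme means that each vibration's entropy lies between that of a harmonic oscillator and that of a free rotor, the softer vibrations lying nearer the rotor, while zero-point energy and enthalpy stay harmonic. Free energy (1 atm, 298 K, low modes after Grimme) instead of electronic energy raises the barrier measured from the separate molecules by 16.3 kcal/mol. The step now shows a 32.2 kcal/mol barrier, in free energy, above the separated molecules.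

Then there is the zero. Do we count from the two molecules apart, or from the pair that they form? From the partners' complex the electronic barrier is 11.0 kcal/mol higher than from the separated molecules. The same saddle point then carries a 26.9 kcal/mol barrier, in electronic energy, above the partners' complex. The fourth number on our board for this saddle point is a 28.6 kcal/mol barrier, in free energy, above the two partners' complex. The potential was built to copy ωB97M-V with def2-TZVPD.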